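The benzyl member: `C[C:9](C)=[N+:2](Cc1ccccc1)[BH3-:5]>>C[CH:9](C)[N:2](Cc1ccccc1)[BH2:5]`
The 3-chlorophenyl member: `C[C:9](C)=[N+:2](c1cccc(Cl)c1)[BH3-:5]>>C[CH:9](C)[N:2](c1cccc(Cl)c1)[BH2:5]`

Each of the two reactions drawn here, read from left to right, is a hydride shift from boron to carbon in the Lewis adduct of a borane and an imine.

One thing differs between the two structures: the group on N2. The benzyl member carries a benzyl group there, a methylene carbon joining N2 to an unsubstituted phenyl ring. The 3-chlorophenyl member has its ring bonded straight to N2, with the chlorine on a ring carbon two bonds away from the carbon on N2. Everything else is the same in both.

Each reactant is a single molecule. N2 is double-bonded to C9, which bears two methyl groups, and N2 is also bonded to B5, which bears three hydrogens, H5 among them. Formal charges: plus on N2, minus on B5.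

Same bond changes in both: H5-C9 forms and B5-H5 breaks. C9-N2, drawn double in the reactant, is drawn single in the product.

The changed group sits directly on N2, the atom bonded to both C9 and B5, the two atoms that exchange H5. It is on neither of those two atoms itself.

Each product is neutral. C9 now bears the former H5 and the two methyl groups, making an isopropyl group on N2. B5 keeps two hydrogens and its bond to N2.

Electronic energy and the level B3LYP-D3(BJ)/def2-SVP apply to every barrier here; a gap is called only where it is larger than 1.0 kcal/mol; the zero of both barriers is the reactant at its lowest located minimum; each structure is the one optimised in the gas phase, with the solvent model added by a single-point calculation.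

The barriers in the gas phase are 27.2 kcal/mol for the benzyl member and 25.2 kcal/mol for the 3-chlorophenyl member; between the two lies a gap of 2.0 kcal/mol, the 3-chlorophenyl member being the lower.

In a conductor-like polarizable continuum model of toluene, the benzyl member has a barrier of 28.6 kcal/mol and the 3-chlorophenyl member one of 26.8 kcal/mol, a gap of 1.8 kcal/mol with the 3-chlorophenyl member as the lower.

From the gas phase to the conductor-like model of toluene the benzyl member's barrier moves by +1.4 kcal/mol and the 3-chlorophenyl member's by +1.6 kcal/mol; the 3-chlorophenyl member's barrier less the benzyl member's makes a gap of -2.0 kcal/mol before the change and of -1.8 kcal/mol after, a move of 0.2 kcal/mol.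

With 115 pairs of 80 reactions of this class counted, a barrier's move has a median size of 1.4 kcal/mol, a gap's move one of 0.3 kcal/mol, and eight of ten gaps move by no more than 0.6 kcal/mol; 75 of the pairs have a gap that is called in the gas phase: in the conductor-like model of toluene the order is kept in 71 of these, turned round in none and too close to call in 4; the count takes in this pair too.

Turning to a further pair of the class, the gap in the conductor-like model of toluene is estimated as the gap in the gas phase, plus or minus 0.6 kcal/mol in eight cases of ten; a barrier by itself moves by 1.4 kcal/mol in the median, at least twice as far as a gap (0.3 kcal/mol); how true the continuum model is lies outside these numbers.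

The gap of this pair moves by 0.2 kcal/mol, which lies within the 0.6 kcal/mol that covers eight cases of ten; the 3-chlorophenyl member has the lower barrier in the gas phase and in the conductor-like model of toluene alike: the order holds.

How often such an estimate holds was counted on some computed cases of the class; for further cases it may hold less often.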